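The bonds to be made and broken carry labels on their non-hydrogen atoms in the reaction as drawn: `C1[C@@H]2N=[CH:2][O:4][CH2:7][C@H]12>>C1[C@H](N=[CH2:2])[C@@H]1[CH:7]=[O:4]`. Sorted by what happens to the bonds, this step stands with steps that start from one molecule, from two public data sets, recomputed at one level, in which likewise a carbon-hydrogen bond forms, a carbon-hydrogen bond breaks, a carbon-oxygen bond breaks and a carbon-oxygen single bond becomes a double bond. The sorting looks at the changing bonds and at which of them share an atom, at nothing beyond in the molecule; the members hold up to 9 non-hydrogen atoms.

The reactant is a bicycle in which a cyclopropane ring shares one carbon-carbon edge with a six-membered ring. Read round the six-membered ring from the shared carbon that bears nitrogen, the atoms are that carbon, the ring nitrogen, C2, O4, C7 and the other shared carbon. The third carbon of the cyclopropane ring is an unlabelled methylene group. C2 carries one hydrogen, a double bond to the ring nitrogen and a single bond to O4. C7 is a methylene carbon: it bears H7 and a second hydrogen, is singly bonded to O4, and has its remaining bond to a shared carbon. C2-H7 forms, C7-H7 and O4-C2 break, and C7-O4 rises to a double bond. At the saddle point the reacting atoms C2, O4, C7 and H7 form a ring of four atoms. The product is an open form of the six-membered ring, a cyclopropane with substituents on two neighbouring carbons: on one, a nitrogen doubly bonded to C2, which is a methylene end bearing the former H7 and its other hydrogen; on the other, the aldehyde carbon C7, which bears one hydrogen and is doubly bonded to O4.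

One level throughout, B3LYP-D3(BJ)/def2-SVP, geometries and harmonic frequencies included; 298.15 K, an ideal gas at 1 atm; in this class one molecule passes through the saddle point; each barrier is taken from the minimum at the reactant end of the path. A free energy of activation holds more than the electronic barrier: the changes in zero-point energy and thermal enthalpy, and the entropy change times minus the temperature. This step has an electronic barrier of 89.8 kcal/mol; in free energy it stands at 84.9 kcal/mol: a correction of -4.9 kcal/mol. In the 63 steps counted for this class the median correction is -4.1 kcal/mol, four in five from -5.7 kcal/mol to -2.8 kcal/mol; this step's correction lies inside that range. To estimate a further step of this class, take 4.1 kcal/mol off its electronic barrier and expect to be within 1.6 kcal/mol, as for at least four in five counted steps. For this step the median correction gives 85.7 kcal/mol, the computed barrier 84.9 kcal/mol: a gap of 0.8 kcal/mol, inside the margin.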